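The bonds to be made and broken are named by the atom labels of the reaction as drawn, `C[C@@H:7]1[CH:8]=[C:5](c2ccoc2)[O:3]1>>C/[CH:7]=[CH:8]/[C:5](c1ccoc1)=[O:3]`. As drawn, from left to right, this step is a four-electron ring opening of a 2H-oxete. The reactant holds a four-membered ring of one oxygen and three carbons. In that ring, O3 is bonded to C5 and to C7, and C8 links C7 to C5, with a double bond between C5 and C8. C7 is a stereocentre bearing a methyl group and a hydrogen; C8 bears one hydrogen; C5 bears a furan ring, attached through a ring carbon that is not adjacent to the ring oxygen. The product is an open-chain enone: a ketone with C5 as its carbonyl carbon, O3 as its carbonyl oxygen, the furan ring on one side and a propenyl chain on the other. The bond O3-C7 breaks. No pair of atoms that stood apart in the reactant is bonded in the product. O3-C5 rises to a double bond, C8-C7 rises to a double bond, and C5-C8 drops to a single bond. C7, now an alkene carbon, is no stereocentre, and its methyl group stands trans to C5 across C8-C7. Each reaction energy is taken between the reactant and the product, each at its lowest located minimum; the geometries come from B3LYP-D3(BJ)/def2-SVP and stay the same at both levels; the energies are electronic, in the gas phase. For this step the calculation gives a reaction energy of -28.2 kcal/mol at B3LYP-D3(BJ)/def2-SVP and of -28.9 kcal/mol at B3LYP-D3(BJ)/def2-TZVP: a shift of -0.7 kcal/mol. Over 319 counted steps of this class, the shift has a median of -0.9 kcal/mol, eight of ten from -1.8 kcal/mol to -0.1 kcal/mol; among those counted, this step lies inside that span. With a further step of this class in hand, take 0.9 kcal/mol off its reaction energy at B3LYP-D3(BJ)/def2-SVP to estimate the one at B3LYP-D3(BJ)/def2-TZVP, with a margin of 0.9 kcal/mol, that span's farthest reach from its median; that margin is on the change of level alone. Worked on this step, -28.2 kcal/mol less 0.9 kcal/mol makes -29.1 kcal/mol, against -28.9 kcal/mol at B3LYP-D3(BJ)/def2-TZVP; the difference, 0.2 kcal/mol, is inside the margin.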